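The 3-fluorophenyl member and the 4-cyanophenyl member differ in one group on the aryl ring: a fluorine in the first, a cyano group in the second, each at the ring position that its name gives. The 3-fluorophenyl member runs `Fc1cccc(C[N+:3]([B-:7](F)(F)[CH2:2][CH:8]=[CH2:1])=[CH2:5])c1>>Fc1cccc(C[N:3]([B:7](F)F)[CH2:5][CH2:1][CH:8]=[CH2:2])c1`, and the 4-cyanophenyl member runs `N#Cc1ccc(C[N+:3]([B-:7](F)(F)[CH2:2][CH:8]=[CH2:1])=[CH2:5])cc1>>N#Cc1ccc(C[N:3]([B:7](F)F)[CH2:5][CH2:1][CH:8]=[CH2:2])cc1`.

Which bonds change, and where does the group stand relative to them? In both drawings C1-C5 forms and C2-B7 breaks. C1-C8 drops to a single bond, C8-C2 rises to a double bond, and N3-C5 drops to a single bond. The reacting atoms C1, C8, C2, B7, N3 and C5 form a ring of six atoms. The changed group stands outside that ring and gains or loses no bond. Its aryl ring hangs on a methylene carbon, and that carbon is attached to N3.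

Does a group placed there reach the barrier at all? The setting, unless another is named: electronic energy, ωB97M-V/def2-TZVP//B3LYP-D3(BJ)/def2-SVP, the gas phase, with a barrier measured from the reactant at its lowest located minimum. In the calculation, from the 3-fluorophenyl member to the 4-cyanophenyl member the barrier in electronic energy above the reactant at its lowest located minimum at ωB97M-V/def2-TZVP//B3LYP-D3(BJ)/def2-SVP in the gas phase goes down by 1.8 kcal/mol, from 9.2 kcal/mol to 7.4 kcal/mol.

What do the two saddle points look like? N3 carries both C5 and B7, and each of these atoms is an end of a bond that forms or breaks. The questions for C1-C5 and then C2-B7 are how long each bond is and how far it has come. For the second question, by bond order is meant the Wiberg bond order in the IAO basis, at B3LYP-D3(BJ)/def2-SVP. Side by side, the two members are about the same in the C1-C5 distance, the C2-B7 distance, the mean share of their change in bond order that the two forming and breaking bonds have made and the synchronicity, all at the transition state.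

Where on the path does the saddle point stand? For this pair, the transition state is early in both members.

Where does each step end? Comparing the two products with their reactants, the reaction energy in electronic energy between the reactant and the product, each at its lowest located minimum at ωB97M-V/def2-TZVP//B3LYP-D3(BJ)/def2-SVP in the gas phase for the 3-fluorophenyl member, -24.9 kcal/mol, is higher than that for the 4-cyanophenyl member, -26.7 kcal/mol.

How far does the barrier comparison hang on the method? With the energies from the geometry optimisation, the barrier in electronic energy above the reactant at its lowest located minimum at B3LYP-D3(BJ)/def2-SVP in the gas phase for the 3-fluorophenyl member, 5.1 kcal/mol, and that for the 4-cyanophenyl member, 4.7 kcal/mol, are about the same.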